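`Cc1cccc([C:4]#[N+:7][S-:5])c1.C[C:6]#[CH:8]>>Cc1cccc(-[c:4]2[n:7][s:5][cH:8][c:6]2C)c1`

`Cc1cccc([C:4]#[N+:7][S-:5])c1.OC[C:6]#[CH:8]>>Cc1cccc(-[c:4]2[n:7][s:5][cH:8][c:6]2CO)c1`

One class holds both reactions shown: taken from left to right as drawn, either one is a 1,3-dipolar cycloaddition of a nitrile sulfide to an alkyne.

One group is changed between the two structures: the methyl member has a methyl group on C6, and the hydroxymethyl member has a hydroxymethyl group there. On the left-hand side of each reaction stand two molecules. One is the same aryl nitrile sulfide in both members, with C4 triple-bonded to N7, a formal positive charge on N7 and a formal negative charge on S5. The other is a terminal alkyne, its triple bond running between C6 and C8, with a hydrogen on C8. On the right-hand side of each reaction stands one molecule, built around a five-membered ring of one nitrogen, one sulfur and three carbons. The right-hand side has two bonds that the left-hand side has not: C4-C6 and S5-C8 form. No bond is gone entirely: C4-N7 and C6-C8, drawn as triple bonds on the left, stand as ring bonds on the right, and the formal charges have disappeared. The changed group sits directly on C6, an atom whose bonds change, on both sides; in the ring, C6 stands between C4 and C8. In the hydroxymethyl member, the oxygen stands on the carbon bonded to C6.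

Both reaction energies are defined alike: the difference between the separate, relaxed molecules of the two sides, with the left-hand side subtracted; which member has the lower, that is the more negative, reaction energy is said only for differences above 1.0 kcal/mol; at neither level is a structure relaxed again: reactants and products stand as optimised at B3LYP-D3(BJ)/def2-SVP; neither the kind of energy nor the medium changes: each number is an electronic reaction energy in the gas phase.

At B3LYP-D3(BJ)/def2-SVP the methyl member shows a reaction energy of -76.2 kcal/mol, the hydroxymethyl member one of -81.4 kcal/mol; the difference comes to 5.2 kcal/mol, and the lower value belongs to the hydroxymethyl member.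

At ωB97M-V/def2-TZVP, -83.1 kcal/mol is computed as the reaction energy of the methyl member, -86.7 kcal/mol as that of the hydroxymethyl member; the two differ by 3.6 kcal/mol, with the hydroxymethyl member the lower.

Subtracting the methyl member's reaction energy from the hydroxymethyl member's gives the energy of a formal exchange: the hydroxymethyl member's reaction forwards, the methyl member's backwards.

On going from B3LYP-D3(BJ)/def2-SVP to ωB97M-V/def2-TZVP the reaction energy of the methyl member shifts by -6.9 kcal/mol, the one of the hydroxymethyl member by -5.3 kcal/mol; the difference was -5.2 kcal/mol and becomes -3.6 kcal/mol: a change of 1.6 kcal/mol.

For 434 counted pairs from 325 reactions of the class, a reaction energy shifts by 6.5 kcal/mol in the median, a difference by 0.5 kcal/mol (sizes only); eight in ten differences change by 1.1 kcal/mol at most; for the 229 pairs that can be ranked at B3LYP-D3(BJ)/def2-SVP, the ranking at ωB97M-V/def2-TZVP is the same in 199, reversed in 6 and too close to call in 24; the pairs counted for the class include this pair.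

If a further pair from the class is to be judged, the difference at B3LYP-D3(BJ)/def2-SVP is kept as the estimate at ωB97M-V/def2-TZVP, with 1.1 kcal/mol either way covering eight cases out of ten; the lower member stays the lower in 199 of 229 pairs that can be ranked; a difference changes by 0.5 kcal/mol in the median, a reaction energy on its own shifts by 6.5 kcal/mol: at least twice as much; what is measured is the change of level, not the error of either level.

The rule, applied to this pair, misses by 1.6 kcal/mol, outside the 1.1 kcal/mol allowed; at B3LYP-D3(BJ)/def2-SVP as at ωB97M-V/def2-TZVP, the lower reaction energy belongs to the hydroxymethyl member.

How often such an estimate holds was counted on some computed cases of the class; for further cases it may hold less often.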